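Consider `O=[C:2](O)[NH:3][CH:11](O)[OH:7]>>[H]/[N:3]=[CH:11]\O.O=[C:2](O)[OH:7]` and `C[C:9](C)=[CH:5][NH:12][N:1](C)[NH2:13]>>C[C:9](C)(/[CH:5]=[NH+:12]/[N-:1]C)[NH2:13]`, called below the first reaction and the second reaction. They share no molecule, and the discussion starts from what the drawings show.

The first reaction starts from a single molecule, `O=[C:2](O)[NH:3][CH:11](O)[OH:7]`. It is a carbamic acid. C2 is the carboxyl carbon, and it carries a doubly bonded oxygen, a hydroxyl group and the nitrogen N3. N3 holds one hydrogen and is bonded on its other side to C11. C11 carries one hydrogen and two hydroxyl groups, and O7 is the oxygen of one of them. The molecule contains no carbon-carbon bond; every neighbour of its two carbons, apart from one hydrogen, is an oxygen or a nitrogen. One bond forms and two break. C2-O7 forms, which places the hydroxyl oxygen on the carboxyl carbon. N3-C2 breaks, and C11-O7 breaks. C11-N3 rises to a double bond. O7 is drawn with its hydrogen on both sides of the arrow, and N3 likewise. At the transition state the reacting atoms C2, N3, C11 and O7 form a ring of four atoms. Two molecules stand at the end. One is `O=[C:2](O)[OH:7]`, carbonic acid, in which C2 holds three oxygens. The other is `[H]/[N:3]=[CH:11]\O`, an imine whose carbon C11 retains its remaining hydroxyl group. New at the end are a carbon-nitrogen double bond and a second molecule. How high is the barrier to this exchange in each of the five kinds of energy?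

The level is ωB97M-V/def2-TZVP on geometries from B3LYP-D3(BJ)/def2-SVP in the gas phase throughout; each barrier is counted from the minimum at the reactant end of the path. Zero-point and thermal terms come from the frequencies at B3LYP-D3(BJ)/def2-SVP, at 298.15 K. For the first reaction, in kcal/mol: 62.4 in electronic energy, 60.4 with zero-point energy, 60.0 as an enthalpy, 61.3 as a free energy (harmonic, 1 atm), 61.0 as a free energy (low modes after Grimme, 1 M).

The second reaction also starts from a single molecule, `C[C:9](C)=[CH:5][NH:12][N:1](C)[NH2:13]`. C9 is an alkene carbon with two methyl groups, doubly bonded to C5. C5 carries one hydrogen and the nitrogen N12. N12 holds one hydrogen and is bonded to N1, and N1 carries a methyl group and the amino nitrogen N13. Three nitrogens thus stand in a row, attached to one end of a carbon-carbon double bond. One bond forms and one breaks. N13-C9 forms, which places the amino group on the carbon that bears the two methyl groups. N1-N13 breaks. C9-C5 drops to a single bond, and N12-C5 rises to a double bond. N13 is drawn with its two hydrogens on both sides of the arrow. At the transition state the reacting atoms C9, C5, N12, N1 and N13 form a ring of five atoms. A single molecule stands at the end, `C[C:9](C)(/[CH:5]=[NH+:12]/[N-:1]C)[NH2:13]`. In it C9 has four single bonds, N12 is drawn with a positive formal charge and N1 with a negative one. New at the end are a carbon-nitrogen double bond, a carbon-nitrogen single bond and a pair of formal charges on neighbouring nitrogens. What does this shift of an amino group cost in the same five kinds of energy?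

For the second reaction, in kcal/mol: 61.6 in electronic energy, 60.6 with zero-point energy, 59.7 as an enthalpy, 62.5 as a free energy (harmonic, 1 atm), 62.0 as a free energy (low modes after Grimme, 1 M).

Read off the drawings, the two reactions have several things in common. Each begins with one molecule. In each, a group leaves one atom with its hydrogens in place and is attached to a carbon elsewhere in the same molecule: a hydroxyl group in the first reaction, an amino group in the second reaction. In each, a carbon-nitrogen bond drawn single at the start is drawn double at the end. They also differ in several respects. The bond that releases the migrating group is a carbon-oxygen bond in the first reaction and a nitrogen-nitrogen bond in the second reaction. The receiving carbon is a carboxyl carbon in the one and an alkene carbon in the other. The ring of reacting atoms at the transition state counts four atoms in the first reaction and five in the second reaction. Formal charges are drawn only in the product of the second reaction.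

On the count of molecules and on the part of hydrogen, the first reaction turns one molecule into two, the second reaction one into one; in neither is a hydrogen among the atoms whose bonds form or break. What does the zero-point term do to each barrier? In the calculation, zero-point energy shifts the first reaction's barrier by -2.0 kcal/mol and the second reaction's by -1.0 kcal/mol; 1.0 kcal/mol lies between the two steps, and the lower one is the first reaction's. And the step from enthalpy to free energy? Here going from enthalpy to free energy (harmonic, 1 atm) moves the second reaction's barrier by +2.8 kcal/mol and the first reaction's by +1.3 kcal/mol: the second reaction's step is the higher by 1.5 kcal/mol. Where do the two zero-point steps stand among other computed reactions of their kinds? -2.0 kcal/mol is the first reaction's zero-point step; the 1,588 computed reactions in which one molecule ends as more have a median of -4.2 kcal/mol, with the first tenth at -6.1 kcal/mol and the last at -2.3 kcal/mol: it lies above the last. For its part, the second reaction's zero-point step, -1.0 kcal/mol, lies between the first and the last tenth of the 5,363 computed reactions in which one molecule stays one: median -2.2 kcal/mol, first and last tenth -3.9 kcal/mol and -0.9 kcal/mol. From 1 atm to 1 M neither free-energy barrier moves: in each reaction one species becomes one saddle point. As for the two barriers side by side, the two barriers, within 1.0 kcal/mol of each other in electronic energy, lie 1.0 kcal/mol apart in free energy (low modes after Grimme, 1 M), the second reaction's the higher. Finally, the zero-point step is the lower for the reaction whose molecule ends as more, as in 66 of 100 pairs of this kind.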